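The reactant end of the path holds two molecules, and the whole step as drawn is `C[Si](C)(C)[c:2]1nc[cH:7][n:1][n:8]1.Br[C:6]#[CH:3]>>C[Si](C)(C)[c:2]1nc[cH:7][c:6](Br)[cH:3]1.[N:1]#[N:8]`. One molecule is the six-membered ring `C[Si](C)(C)[c:2]1nc[cH:7][n:1][n:8]1`, which has three nitrogen atoms and a trimethylsilyl group on C2. In this ring N1 and N8 are neighbours, C2 stands between N8 and the third ring nitrogen, and C7 is bonded to N1. The other molecule is the alkyne `Br[C:6]#[CH:3]`, with bromine on C6 and hydrogen on C3.

Reading the two sides of the arrow, C2-C3 and C7-C6 form, while C2-N8 and N1-C7 break. The atoms N1 and N8 go off as dinitrogen. The new six-membered ring holds C2, C3, C6 and C7 along with the third nitrogen and the remaining ring carbon, with the trimethylsilyl group still on C2 and bromine still on C6. As drawn, from left to right, this step is a Diels-Alder reaction of a triazine or pyridazine with an alkyne in which dinitrogen leaves in the same kinetic step. From the saddle point the path followed at this level leads down to the aromatic ring and dinitrogen and passes the bicyclic adduct's geometry without stopping at a minimum.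

Where does the transition state lie? The transition state lies at 15% of the stretch of the path in which the bonds change.

The setting, unless another is named: electronic energy, B3LYP-D3(BJ)/def2-SVP, the gas phase, with a barrier measured from the complex of the two partners. Bond orders are Wiberg bond orders in the IAO basis and charges are IAO charges. At the saddle point, look at the ring carbons C2 and C7 and at the alkyne carbons C3 and C6. 15% of the way along the stretch of the path in which the bonds change, the electronic energy at B3LYP-D3(BJ)/def2-SVP in the gas phase lies 25.8 kcal/mol above the complex of the two partners; C2-C3 measures 2.21 Å (bond order 0.32), C7-C6 measures 2.20 Å (0.33), C2-N8 measures 1.39 Å (1.22), N1-C7 measures 1.38 Å (1.27). The climb comes out as a barrier of 25.8 kcal/mol in electronic energy above the complex of the two partners at B3LYP-D3(BJ)/def2-SVP in the gas phase. Beside it stands a barrier of 28.1 kcal/mol in electronic energy above the complex of the two partners at ωB97M-V/def2-TZVP//B3LYP-D3(BJ)/def2-SVP in the gas phase.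

How far have the four bonds come at this saddle point? Early or late is judged here by the bond orders: on average the four forming and breaking bonds have come 19% of their way at the transition state (early under 40%, late over 60%), which makes it early; the place on the way, in per cent of the stretch, is a second measure.

Does one of the new bonds stand further along there than the other, and one of the breaking bonds further than its partner? C2-C3 and C7-C6 are about equally far along at the transition state, and C2-N8 and N1-C7 are about equally far along at the transition state.

Do the bonds change together or one after the other? Along the path C7-C6 and C2-C3 change together, and along the path C2-N8 and N1-C7 change together.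

And how do the two pairs stand to each other? Along the path C2-C3 changes before C2-N8, and along the path N1-C7 lags behind C7-C6. The path runs in two stages through a single transition state, with no minimum between them.

Where on the stretch does each pair reach the middle of its change? C2-C3 has made half of its change by 30% of the stretch of the path in which the bonds change, and C2-N8 has made half of its change by 65% of that stretch.

Now read C2-N8 and N1-C7 once more, at the close of the stretch, with C2-C3 and C7-C6 beside them. 99% of the way along the stretch of the path in which the bonds change, the electronic energy at B3LYP-D3(BJ)/def2-SVP in the gas phase lies 72.7 kcal/mol below the complex of the two partners; C2-C3 measures 1.42 Å (bond order 1.33), C7-C6 measures 1.40 Å (1.35), C2-N8 measures 2.32 Å (0.08), N1-C7 measures 2.35 Å (0.08). At 99% of that stretch the path is not yet at its end: the energy there lies 30.7 kcal/mol above the minimum at the product end of the path. Over the whole path the calculation finds a reaction energy of -103.4 kcal/mol in electronic energy between the minima at the two ends of the path at B3LYP-D3(BJ)/def2-SVP in the gas phase.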